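`C[C:6](=[O:7])[C:1](C1OCCO1)=[C:5]=[O:8].CO[C:10]#[CH:3]`

Bonds to make: O7-C10 and C5-C3. Bonds to break outright: none, the rest are changes of bond order. The reaction as drawn: `C[C:6](=[O:7])[C:1](C1OCCO1)=[C:5]=[O:8].CO[C:10]#[CH:3]>>CO[c:10]1[o:7][c:6](C)[c:1](C2OCCO2)[c:5](=[O:8])[cH:3]1`.

The step drawn here, read from left to right, is a [4+2] cycloaddition of an alpha-oxoketene with an alkyne to a 4H-pyran-4-one.

Note to self, start with the ketene and keep its atoms apart. C5 is the central ketene carbon, double-bonded to C1 on one side and to O8 on the other, with no other substituent. C1 is the substituted end of the ketene. It bears the acetyl carbon C6 and a dioxolane ring, attached through the ring carbon flanked by both ring oxygens. C6 carries a methyl group and the carbonyl oxygen O7. So O7, C6, C1 and C5 make a four-atom run: double bond, single bond, double bond.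

The alkyne is the two-atom partner. C10 bears the methoxy group, C3 bears a hydrogen, and the two share a triple bond. O7 is the end of the run that meets C10, and C5 is the end that meets C3.

Now the bookkeeping along the run. O7-C6 drops to a single bond. C6-C1 rises to a double bond. C1-C5 drops to a single bond. On the alkyne side, C10-C3 drops to a double bond.

New in the product is a six-membered ring of O7, C6, C1, C5, C3 and C10, closed by the two new bonds. O7 is now the ring oxygen, between C6 with its methyl group and C10 with its methoxy group, and C5 is a ring carbonyl carbon bearing O8.

Gas phase, electronic energies, barriers from the separated molecules; the geometries come from B3LYP-D3(BJ)/def2-SVP.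

The barrier of this step: 5.0 kcal/mol at B3LYP-D3(BJ)/def2-SVP; 12.1 kcal/mol at ωB97M-V/def2-TZVP; the move, +7.1 kcal/mol.

For that change the class's median is +7.3 kcal/mol over 47 steps computed alike; eight of ten lie between +6.1 kcal/mol and +8.3 kcal/mol; this step lies inside that span.

For a next step of this class computed alike: add the class's median to the barrier at B3LYP-D3(BJ)/def2-SVP and allow for 1.2 kcal/mol: so near the sum came to the barrier at ωB97M-V/def2-TZVP in eight of ten or more of these steps.

Held against this step: the sum, 12.3 kcal/mol, lies 0.2 kcal/mol from the barrier at ωB97M-V/def2-TZVP, 12.1 kcal/mol: inside the allowance.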